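`C/[N+:7]([CH2-:6])=[CH:2]\C.C[C:5]#[C:8]c1ccco1`

The question is what exchanging the 2-furyl group on C8 for an isopropyl group does to the barrier and to the transition state of this cycloaddition.

The reaction of the 2-furyl member is drawn as `C/[N+:7]([CH2-:6])=[CH:2]\C.C[C:5]#[C:8]c1ccco1>>C[N:7]1[CH2:6][C:5](C)=[C:8](c2ccco2)[C@H:2]1C`. In the dipole `C/[N+:7]([CH2-:6])=[CH:2]\C`, N7 carries a methyl group, C2 carries a methyl group and C6 is a bare methylene end. In the alkyne `C[C:5]#[C:8]c1ccco1`, C5 carries a methyl group and C8 carries the 2-furyl ring; the other member has the isopropyl group on C8, as in `CC(C)[C:8]#[C:5]C`. Two bonds form, C2-C8 and C6-C5, and they close a five-membered ring with N7 in it. C2-N7 drops to a single bond and C5-C8 drops from a triple to a double bond in the same step. The changed group sits directly on C8, one of the atoms that takes a new bond.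

The forecaster reasoned that this dipole would react through its high-lying filled orbital. The barrier should then hang on how low the empty orbital of the alkyne lies. The isopropyl group was thought to raise that orbital and to offer no conjugation at C8. It would also push against the methyl group on C2 during the approach. The forecaster expected the flat 2-furyl ring to conjugate with the triple bond and to lower that empty orbital. The ring should also share the charge building at C8 and keep out of the way of C2. The forecaster concluded that both effects would point the same way, with the 2-furyl member having the lower barrier by a clear gap.

What follows is electronic energy at ωB97M-V/def2-TZVP on geometries from B3LYP-D3(BJ)/def2-SVP in the gas phase, with each barrier counted from the separated molecules, wherever nothing else is named. On the order of the two barriers, the blind forecast that the 2-furyl member would have the lower barrier holds: the barrier in electronic energy above the separated molecules at ωB97M-V/def2-TZVP//B3LYP-D3(BJ)/def2-SVP in the gas phase for the isopropyl member, 0.9 kcal/mol, is higher than that for the 2-furyl member, -2.8 kcal/mol. The blind forecast of 4.0 kcal/mol for the gap by which the 2-furyl member would lie below the other, both barriers taken in electronic energy above the separated molecules at ωB97M-V/def2-TZVP//B3LYP-D3(BJ)/def2-SVP in the gas phase, came out 0.3 kcal/mol too large, which counts as a hit. With the isopropyl group in place of the 2-furyl ring, the barrier in electronic energy above the separated molecules at ωB97M-V/def2-TZVP//B3LYP-D3(BJ)/def2-SVP in the gas phase of the isopropyl member lies 3.7 kcal/mol above that of the 2-furyl member. The barrier in electronic energy above the separated molecules at B3LYP-D3(BJ)/def2-SVP in the gas phase for the 2-furyl member, -5.6 kcal/mol, is lower than that for the isopropyl member, -1.3 kcal/mol.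

Now the transition states. Bond orders are Wiberg bond orders in the IAO basis, at B3LYP-D3(BJ)/def2-SVP. The bond to look at next is C2-C8, which ends on the carbon that bears the changed group. C2-C8 at the transition state of the 2-furyl member, 2.69 Å, is longer than that bond at the transition state of the isopropyl member, 2.59 Å, and the share of its change in bond order that C2-C8 has made at the transition state of the isopropyl member, 17%, is larger than that at the transition state of the 2-furyl member, 11%. The other new bond, C6-C5, ends on the carbon with the methyl group in both members. For this bond, C6-C5 at the transition state of the isopropyl member, 2.51 Å, is longer than that bond at the transition state of the 2-furyl member, 2.45 Å, while the share of its change in bond order that C6-C5 has made at the transition state of the 2-furyl member, 18%, and that at the transition state of the isopropyl member, 19%, are about the same.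

Each member can then be read by itself. In the 2-furyl member, C6-C5 at the transition state of the 2-furyl member, 2.45 Å, is shorter than C2-C8, 2.69 Å. For the isopropyl member, C2-C8 at the transition state of the isopropyl member, 2.59 Å, is longer than C6-C5, 2.51 Å, and C6-C5 and C2-C8 are about equally far along at the transition state of the isopropyl member. The transition state is early in both members.

The step ends in the product ring `CC1=C(c2ccco2)[C@@H](C)N(C)C1` for the 2-furyl member and `CC1=C(C(C)C)[C@H](C)N(C)C1` for the isopropyl member. For the whole step, the reaction energy in electronic energy between the separate, relaxed molecules of the two sides at ωB97M-V/def2-TZVP//B3LYP-D3(BJ)/def2-SVP in the gas phase for the isopropyl member, -87.3 kcal/mol, is higher than that for the 2-furyl member, -91.6 kcal/mol.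

How does the C2-C8 distance at the transition state go with the barrier in this pair?

In this pair the lower barrier in electronic energy above the separated molecules at ωB97M-V/def2-TZVP//B3LYP-D3(BJ)/def2-SVP in the gas phase goes with the longer C2-C8 distance at the transition state.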